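`c1cc([C:4]#[N+:8][N-:2][C:3]2=[C:1]([CH3:9])CCC2)co1`

At the top of this step, which of two carbons holds the hydrogen H9?

The step as drawn is `c1cc([C:4]#[N+:8][N-:2][C:3]2=[C:1]([CH3:9])CCC2)co1>>c1cc(/[CH:4]=[N:8]/[N:2]=[C:3]2/CCC[C:1]2=[CH2:9])co1`. As drawn, from left to right, this step is a [1,6] shift of hydrogen from a methyl group, cis to the dipole on the far carbon of the vinyl group, to the nitrile carbon of an N-vinyl nitrile imine, giving an azine. This shift is one of two rival steps of this nitrile imine, and this calculation does not show it to beat the other, ring closure to a 4H-pyrazole.

Start with what the drawing shows. C1 and C3 are joined by the double bond of the ring. C1 bears the methyl carbon C9, which holds H9. C3 bears N2, and N2 is linked through N8 to C4, the nitrile carbon, which carries a furan ring and no hydrogen.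

What has to change? H9-C9 breaks and H9-C4 forms. The drawing rearranges the atoms between them as well: C9-C1 rises to a double bond, C1-C3 drops to a single bond, C3-N2 rises to a double bond, and N8-C4 goes from triple to double.

Does H9 sit nearer one carbon at the saddle point? The path begins with H9-C9 at 1.10 Å at the reactant end of the path and finishes with H9-C4 at 1.10 Å at the product end of the path. The optimised saddle point has 1.37 Å for H9-C4 and 1.36 Å for H9-C9 at the transition state.

How far has each of these two bonds travelled in bond order? By bond order is meant the Wiberg bond order in the IAO basis, by charge the IAO charge, at B3LYP-D3(BJ)/def2-SVP. The calculation has a bond order of 0.44 for H9-C4 at the transition state and a bond order of 0.48 for H9-C9. H9-C4 has covered 48% of the way to its product bond order, and H9-C9 has covered 50% of the way to its product bond order. H9-C9 and H9-C4 are about equally far along at the transition state, and the structure has a synchronicity of 0.98 at the transition state. The transition state is central.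

What of the atoms between the two carbons? The same structure has a bond order of 1.29 for C9-C1 at the transition state, a bond order of 1.45 for C1-C3 and a bond order of 1.30 for C3-N2. Towards the far end of the chain stand a bond order of 1.38 for N2-N8 and a bond order of 1.87 for N8-C4.

Does H9 change its charge on the way across? Computed charges put H9 with a charge of 0.13 e at the reactant end of the path, and beside it H9 with a charge of 0.12 e at the transition state.

Does any intermediate stand between the two ends? The path has a single stage.

How high is the saddle point, then? Unless something else is named, an energy here is a free energy (harmonic, 1 atm) at ωB97M-V/def2-TZVP on geometries from B3LYP-D3(BJ)/def2-SVP in the gas phase and a barrier is counted from the minimum at the reactant end of the path. For this shift the calculation gives a 24.1 kcal/mol barrier at ωB97M-V/def2-TZVP//B3LYP-D3(BJ)/def2-SVP in the gas phase, in free energy (harmonic, 1 atm), above the minimum at the reactant end of the path.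

Where does the step end? It arrives at the azine `C=C1CCC/C1=N/N=C/c1ccoc1`, with a -27.8 kcal/mol reaction energy at ωB97M-V/def2-TZVP//B3LYP-D3(BJ)/def2-SVP in the gas phase, in free energy (harmonic, 1 atm), between the minima at the two ends of the path.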